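How high is the barrier of the step below, and what does the quoted number depend on?

In `CC/[CH:5]=[CH:4]\[CH:1]=[CH2:6].CC(=O)[C:9]#[CH:2]>>CC[C@@H:5]1[CH:4]=[CH:1][CH2:6][CH:2]=[C:9]1C(C)=O`, the ethyl group sits on C5, one end of the diene, and the double bond between C5 and C4 is drawn cis. C6, the other end of the diene, is a bare methylene end. The acetyl group sits on C9, and C2, the far alkyne carbon, carries one hydrogen. Two new bonds form, C6-C2 and C5-C9, and a six-membered ring closes. C1-C4 rises to a double bond, C6-C1 and C4-C5 each drop to a single bond, and C2-C9 ends as a double bond.

The step drawn here, read from left to right, is a Diels-Alder reaction with an alkyne as the dienophile.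

Turning an acyl group about its bond to the alkyne carbon can give more than one saddle point, and only one of them is given here, so its barrier is not shown to be the lowest; in a check of twelve reactions of ester and ketone alkynes (b3lyp-d3bj with def2-svp, three starts each, one group turned) two or three were found, the next about as high as the lowest on ten.

The forecaster reasoned that the carbonyl group beside the triple bond would lower its empty orbital. The forecaster judged the alkyne a reasonably good partner for an alkyl-substituted diene. The forecaster pictured the ethyl group of the cis diene in the inside position of the reactive conformer, near the inner hydrogen on C6. That contact should raise the energy of both the reactive conformer and the transition structure. The barrier would then stand above that of a diene with no substituent at that end.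

For the reaction energy, one would expect a strong release of energy from turning the alkyne pi bond and two diene pi bonds into two sigma bonds and two isolated double bonds. The forecaster thought the weaker pi bond of an alkyne would make this gain exceed that of the alkene case. Lost conjugation should offset part of the gain, though the forecaster was mistaken to count it in both partners, as only the diene loses its conjugation. The product would still keep a conjugated carbonyl group and shed the cost of the cis ethyl group.

Unless something else is named, an energy here is an electronic energy at ωB97M-V/def2-TZVP on geometries from B3LYP-D3(BJ)/def2-SVP in the gas phase and a barrier is counted from the separated molecules. The step faces a 22.0 kcal/mol barrier at ωB97M-V/def2-TZVP//B3LYP-D3(BJ)/def2-SVP in the gas phase, in electronic energy, above the separated molecules. The blind forecast of 24.0 kcal/mol for the barrier in electronic energy above the separated molecules at ωB97M-V/def2-TZVP//B3LYP-D3(BJ)/def2-SVP in the gas phase turned out 2.0 kcal/mol too high, which counts as a hit.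

The starting point of the count comes first. The other starting point gives a 24.0 kcal/mol barrier at ωB97M-V/def2-TZVP//B3LYP-D3(BJ)/def2-SVP in the gas phase, in electronic energy, above the complex of the two partners. Counted from the complex of the two partners the barrier in electronic energy at B3LYP-D3(BJ)/def2-SVP in the gas phase is 3.6 kcal/mol higher than counted from the separated molecules. The depth of the complex is no sharp number here: in a double-zeta basis close partners borrow each other's basis functions, and that lowers both the complex and the transition state by a few kcal/mol against the separated molecules.

The next question is the level of theory. On the geometries optimised at B3LYP-D3(BJ)/def2-SVP, the saddle point's and those of the minima on both sides, the barrier in electronic energy above the separated molecules in the gas phase comes to 13.8 kcal/mol at B3LYP-D3(BJ)/def2-SVP, 22.2 kcal/mol at B3LYP/6-31G(d), 12.3 kcal/mol at PBE0-D3(BJ)/def2-SVP, 22.0 kcal/mol at ωB97X-D/def2-TZVP and 22.0 kcal/mol at ωB97M-V/def2-TZVP. Level by level, going from B3LYP-D3(BJ)/def2-SVP to B3LYP/6-31G(d)//B3LYP-D3(BJ)/def2-SVP, in electronic energy in the gas phase, raises the barrier, counted from the separated molecules, by 8.4 kcal/mol. Next, going from B3LYP-D3(BJ)/def2-SVP to PBE0-D3(BJ)/def2-SVP//B3LYP-D3(BJ)/def2-SVP, in electronic energy in the gas phase, lowers the barrier, counted from the separated molecules, by 1.5 kcal/mol. Then, going from B3LYP-D3(BJ)/def2-SVP to ωB97X-D/def2-TZVP//B3LYP-D3(BJ)/def2-SVP, in electronic energy in the gas phase, raises the barrier, counted from the separated molecules, by 8.2 kcal/mol.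

The medium comes last. For acetonitrile, going from the gas phase to a conductor-like polarizable continuum model of acetonitrile at B3LYP-D3(BJ)/def2-SVP, in electronic energy, moves the barrier, counted from the separated molecules, by 0.5 kcal/mol: the two values count as about the same. Next, going from the gas phase to the SMD (solvation model based on density) continuum model of acetonitrile at B3LYP-D3(BJ)/def2-SVP, in electronic energy, moves the barrier, counted from the separated molecules, by 0.6 kcal/mol: the two values count as about the same. For toluene, going from the gas phase to a conductor-like polarizable continuum model of toluene at B3LYP-D3(BJ)/def2-SVP, in electronic energy, moves the barrier, counted from the separated molecules, by 0.4 kcal/mol: the two values count as about the same. Then, going from the gas phase to the SMD (solvation model based on density) continuum model of toluene at B3LYP-D3(BJ)/def2-SVP, in electronic energy, moves the barrier, counted from the separated molecules, by 0.7 kcal/mol: the two values count as about the same.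

What remains is where the step leads. The path closes with a reaction energy of -65.9 kcal/mol at ωB97M-V/def2-TZVP//B3LYP-D3(BJ)/def2-SVP in the gas phase, in electronic energy, between the minima at the two ends of the path. The same path shows a reaction energy of -66.4 kcal/mol at B3LYP-D3(BJ)/def2-SVP in the gas phase, in electronic energy, between the minima at the two ends of the path. The separate molecules show a reaction energy of -68.6 kcal/mol at ωB97M-V/def2-TZVP//B3LYP-D3(BJ)/def2-SVP in the gas phase, in electronic energy, between the separate, relaxed molecules of the two sides. On the energy of the whole step, the blind forecast of -52.0 kcal/mol for the reaction energy in electronic energy between the separate, relaxed molecules of the two sides at ωB97M-V/def2-TZVP//B3LYP-D3(BJ)/def2-SVP in the gas phase turned out 16.6 kcal/mol too high.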